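`O=S(=O)(c1ccccc1)[CH:3]=[N+:4]=[N-:2].C[C:6]#[CH:8]`

What does exchanging the methyl group on C6 for a methoxy group do to the barrier of the addition of `[N-:2]=[N+:4]=[CH:3]S(=O)(=O)c1ccccc1` to an alkyne?

In `[N-:2]=[N+:4]=[CH:3]S(=O)(=O)c1ccccc1` the diazo carbon C3 carries a hydrogen and a sulfonyl group bearing a phenyl ring. The alkyne partners `[CH:8]#[C:6]C` and `[CH:8]#[C:6]OC` both have a hydrogen on C8 and the varied group on C6. The bonds C3-C6 and N2-C8 form, while C3-N4 drops to a single bond and C6-C8 drops from a triple to a double bond. The product `C[C:6]1=[CH:8][N:2]=[N:4][C@@H:3]1S(=O)(=O)c1ccccc1` is a ring of five atoms. The varied group thus sits directly on C6, an atom that gains a bond.

From the structures the forecaster reasoned that the sulfonyl group would pull electron density out of the diazo compound. The alkyne should then donate into the dipole, with C8 giving electrons to N2. Electron deficiency would then build on C6 as the two new bonds form. A group on C6 that can feed electrons into that carbon should stabilise the transition state and bring the barrier down. The forecaster judged the methoxy group to be such a group through its oxygen lone pair, and it thought the methyl group a weak donor. The forecaster concluded that the methoxy member would have the clearly lower barrier.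

Energies are given in electronic energy at ωB97M-V/def2-TZVP//B3LYP-D3(BJ)/def2-SVP in the gas phase, unless something else is named, and a barrier is counted from the separated molecules. As to the direction of the effect, the blind forecast that the methoxy member would have the lower barrier holds: the barrier in electronic energy above the separated molecules at ωB97M-V/def2-TZVP//B3LYP-D3(BJ)/def2-SVP in the gas phase for the methoxy member, 16.4 kcal/mol, is lower than that for the methyl member, 19.6 kcal/mol. In the calculation, the barrier in electronic energy above the separated molecules at ωB97M-V/def2-TZVP//B3LYP-D3(BJ)/def2-SVP in the gas phase of the methoxy member lies 3.2 kcal/mol below that of the methyl member. Concerning the size of that gap, the blind forecast of 4.0 kcal/mol for the gap by which the methoxy member would lie below the other, both barriers taken in electronic energy above the separated molecules at ωB97M-V/def2-TZVP//B3LYP-D3(BJ)/def2-SVP in the gas phase, came out 0.8 kcal/mol too large, which counts as a hit. For comparison, the barrier in electronic energy above the separated molecules at B3LYP-D3(BJ)/def2-SVP in the gas phase for the methoxy member, 11.0 kcal/mol, is lower than that for the methyl member, 13.1 kcal/mol.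

The next thing to examine is the transition state of each member, one new bond at a time. The charges are IAO charges and the bond orders are of Wiberg's kind, in the IAO basis, at B3LYP-D3(BJ)/def2-SVP. C3-C6 forms at the carbon that carries the varied group, and N2-C8 forms at its alkyne neighbour. C3-C6 and N2-C8 are about equally far along at the transition state of the methyl member. Across the pair, the two members are about the same in the share of its change in bond order that C3-C6 has made, the share of its change in bond order that N2-C8 has made, the charge on C3 and the charge on N2, all at the transition state. The transition state is early in both members.

Turning to the alkyne carbons, the charge on C6 at the transition state of the methoxy member, 0.13 e, is more positive than that at the transition state of the methyl member, -0.03 e. On the hydrogen-bearing end, the charge on C8 at the transition state of the methyl member, -0.25 e, is more positive than that at the transition state of the methoxy member, -0.35 e. At the close of the step, the reaction energy in electronic energy between the separate, relaxed molecules of the two sides at ωB97M-V/def2-TZVP//B3LYP-D3(BJ)/def2-SVP in the gas phase for the methyl member, -55.2 kcal/mol, is higher than that for the methoxy member, -63.9 kcal/mol.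

Does the charge on C8 go along with the barrier in this pair?

In this pair the lower barrier in electronic energy above the separated molecules at ωB97M-V/def2-TZVP//B3LYP-D3(BJ)/def2-SVP in the gas phase goes with the more negative charge on C8 at the transition state.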